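Exam question: of the two ring openings `C[Si](C)(C)[C@@H:2]1[C:8](=O)[CH:7]=[C:1]1Br>>C[Si](C)(C)/[CH:2]=[C:1](/Br)[CH:7]=[C:8]=O` and `C[Si](C)(C)[C@H:2]1[C:8](=O)[CH:7]=[C:1]1Br>>C[Si](C)(C)/[CH:2]=[C:1](\Br)[CH:7]=[C:8]=O`, which path has the lower barrier, and how do the two transition states compare? The two drawings of the reactant are mirror images, and either enantiomer can take either path.

No bond between separate atoms has to be made here; the one bond to break is C8-C2. The reactant `C[Si](C)(C)[C@@H:2]1[C:8](=O)[CH:7]=[C:1]1Br` carries a four-membered ring with a ketone, a bromine and a trimethylsilyl group. The trimethylsilyl group stands on C2, the bromine on C1 and the ketone oxygen on C8, and C7 bears a hydrogen. The ring bonds as drawn are C8-C7 single, C7-C1 double, C1-C2 single and C8-C2 single. Opening the ring at C8-C2 leaves an open chain with a ketene end at C8. Read along the chain, the product runs C2, C1, C7, C8 and then the oxygen.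

For the bonds around the one that breaks, by bond order is meant the Wiberg bond order in the IAO basis, at B3LYP-D3(BJ)/def2-SVP. C8-C7 rises to a double bond, C1-C2 rises to a double bond and C7-C1 drops to a single bond, as the drawn product shows.

The E-alkene path and the Z-alkene path both break C8-C2. They are named for the geometry at the C1-C2 double bond of the product: `C[Si](C)(C)/C=C(/Br)C=C=O` on the E-alkene path and `C[Si](C)(C)/C=C(\Br)C=C=O` on the Z-alkene path.

Several things stand open. How far has C8-C2 stretched at each transition state? How high is each barrier? Which path does the calculation favour? Do the two products differ in energy from the reactant?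

Begin with the geometry. The optimised structures have C8-C2 at 2.15 Å at the E-alkene transition state and C8-C2 at 2.13 Å at the Z-alkene transition state.

Now the energies. The setting, unless another is named: electronic energy, ωB97M-V/def2-TZVP//B3LYP-D3(BJ)/def2-SVP, the gas phase, with a barrier measured from the reactant at its lowest located minimum.

For the two barriers, going from the Z-alkene path to the E-alkene path lowers the barrier in electronic energy above the reactant at its lowest located minimum at ωB97M-V/def2-TZVP//B3LYP-D3(BJ)/def2-SVP in the gas phase by 3.6 kcal/mol, from 26.3 kcal/mol to 22.7 kcal/mol. As for the verdict, the E-alkene path is favoured over the Z-alkene path, of the paths computed.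

Now the two transition states side by side, starting with the breaking bond: C8-C2 at the Z-alkene transition state, 2.13 Å, and that bond at the E-alkene transition state, 2.15 Å, are about the same. Where on the path does each saddle point lie? The transition state is central in both paths.

Next come the two ends of each path. Do the reaction energies separate the two paths? The reaction energy in electronic energy between the reactant and the product, each at its lowest located minimum at ωB97M-V/def2-TZVP//B3LYP-D3(BJ)/def2-SVP in the gas phase on the Z-alkene path, -1.6 kcal/mol, and that on the E-alkene path, -1.0 kcal/mol, are about the same.

And the barriers taken at the geometries' own level? The barrier in electronic energy above the reactant at its lowest located minimum at B3LYP-D3(BJ)/def2-SVP in the gas phase on the Z-alkene path, 22.5 kcal/mol, is higher than that on the E-alkene path, 19.7 kcal/mol.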